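`Clc1ccc(/[CH:2]=[S+:6]/[O-:7])cc1.C[C:8]#[CH:5]>>C[C:8]1=[CH:5][C@H:2](c2ccc(Cl)cc2)[S:6][O:7]1`

`Clc1ccc(/[CH:2]=[S+:6]/[O-:7])cc1.Br[C:8]#[CH:5]>>Clc1ccc([C@H:2]2[S:6][O:7][C:8](Br)=[CH:5]2)cc1`

One class holds both reactions shown: taken from left to right as drawn, either one is a 1,3-dipolar cycloaddition of a sulfine (a thiocarbonyl oxide) to an alkyne.

The single change between the two structures is the group on C8: a methyl group in the methyl member, a bromine atom in the bromo member. The left-hand side of each reaction holds two molecules. One is the same sulfine in both members: C2 bears a para-chlorophenyl group and a hydrogen atom and is doubly bonded to S6, and S6 is bonded to O7, with a formal positive charge on S6 and a formal negative charge on O7. The other is a terminal alkyne, with a hydrogen atom on C5 and a triple bond between C5 and C8. The right-hand side of each reaction holds one molecule, with a ring of five atoms: C2, S6, O7, C8 and C5. Two bonds are new there, C2-C5 and O7-C8. C2-S6 drops to a single bond, C5-C8 drops to a double bond, and the formal charges on S6 and O7 are gone. The changed group sits directly on an atom whose bonds change: on the left-hand side on the alkyne carbon C8, on the right-hand side on the ring carbon C8, which is bonded to O7 and C5.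

Reaction energies are ranked with their signs, the more negative being the lower, and not ranked at 1.0 kcal/mol or less apart; structures are not part of the comparison: reactants and products are the gas-phase ones in both media; the reaction energies compared are electronic ones, from the single level B3LYP-D3(BJ)/def2-SVP; right-hand side less left-hand side, taken between the separate, relaxed molecules of the two sides: that is either member's reaction energy. The methyl member's reaction energy in the gas phase amounts to -62.5 kcal/mol, the bromo member's to -65.7 kcal/mol, so that the bromo member lies 3.2 kcal/mol lower. Taken in a conductor-like polarizable continuum model of toluene, the reaction energy is -59.9 kcal/mol in the methyl member's case and -63.4 kcal/mol in the bromo member's; the difference comes to 3.5 kcal/mol, and the lower value belongs to the bromo member. The difference, the bromo member's reaction energy less the methyl member's, is itself a reaction energy: that of a formal exchange, the bromo member's reaction run forwards and the methyl member's run backwards. The step from the gas phase to the conductor-like model of toluene changes the reaction energy of the methyl member by +2.6 kcal/mol and that of the bromo member by +2.3 kcal/mol: the difference goes from -3.2 kcal/mol to -3.5 kcal/mol, a change of 0.3 kcal/mol. Within the class (566 counted pairs from 461 reactions), this change of medium shifts a reaction energy by 2.5 kcal/mol and the difference within a pair by 0.3 kcal/mol, median sizes; in eight pairs out of ten the difference changes by at most 0.5 kcal/mol; of 435 pairs with a lower member in the gas phase, that member is still the lower in the conductor-like model of toluene in 422, the other one in none, and the call is too close in 13; that count includes this pair. For one more pair from the class, carry the difference in the gas phase over unchanged; eight times out of ten the difference in the conductor-like model of toluene lies within 0.5 kcal/mol of that; the lower member stays the lower in 422 of 435 pairs that can be ranked; single reaction energies are shifted at least twice as much, 2.5 kcal/mol against 0.3 kcal/mol in the median; what is measured is the change of medium, not the error of the continuum model. Carried over unchanged, this pair's difference would be off by 0.3 kcal/mol, within the 0.5 kcal/mol allowed; in the gas phase as in the conductor-like model of toluene, the lower reaction energy belongs to the bromo member.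

How often such an estimate holds was counted on some computed cases of the class; for further cases it may hold less often.

A basis as small as def2-SVP describes oxidised sulfur poorly. On the same geometries the more reliable ωB97M-V/def2-TZVP gives gas-phase reaction energies of -53.5 kcal/mol for the methyl member and -56.7 kcal/mol for the bromo member.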